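Which bonds have to be made in `CC[CH:3]=[N+:8]=[N-:5].C/[N:1]=[CH:9]/CC(F)(F)F>>CC[C@H:3]1[N:8]=[N:5][N:1](C)[C@@H:9]1CC(F)(F)F`?

As drawn, from left to right, this step is a 1,3-dipolar cycloaddition of a diazo compound to an imine. C3-C9 and N5-N1 are the two bonds that form, and each joins an atom of one molecule to an atom of the other.

What does each molecule bring to those bonds? The diazo compound is a chain of three atoms. C3 carries an ethyl group and one hydrogen and is double-bonded to N8, which bears the formal positive charge; N8 is joined to the terminal N5, which bears the formal negative charge. In the imine, N1 carries a methyl group. C9 carries one hydrogen and a methylene group that links it to a trifluoromethyl group.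

What becomes of the double bonds at the reacting carbons? C3-N8 drops to a single bond, and C9-N1 drops to a single bond.

What is new in the product? It is a neutral ring of five atoms. C3 and C9 are now stereocentres, and N1 now bears N5, C9 and its methyl group.

Both barriers are electronic energies in the gas phase, counted from the separated molecules, on geometries from B3LYP-D3(BJ)/def2-SVP.

This step's barrier is 21.7 kcal/mol at B3LYP/def2-SVP and 13.8 kcal/mol at B3LYP-D3(BJ)/def2-SVP: it moves by -7.9 kcal/mol.

Its class, 67 steps computed alike, has a median of -8.5 kcal/mol for that change, with eight of ten from -10.2 kcal/mol to -6.8 kcal/mol: this step lies inside that span.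

The barrier at B3LYP-D3(BJ)/def2-SVP of a next step computed alike is estimated by its barrier at B3LYP/def2-SVP with the class's median added, give or take 1.7 kcal/mol: in the class itself that held for eight of ten or more of the steps.

Taken as it is, this step's barrier at B3LYP/def2-SVP misses the one at B3LYP-D3(BJ)/def2-SVP by 7.9 kcal/mol; the class's median added gives a sum of 13.2 kcal/mol, 0.6 kcal/mol away: within the allowance.

This step is itself among the 67 steps counted.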